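Student: How far does the barrier of this step differ from one level of theory to another?

Tutor: Look at the bonds to be made and broken in `C/[CH:8]=[CH:4]/c1ccccc1Cl.C[C:7](=[O:1])[O:6][OH:10]>>C[C@H:8]1[C@H:4](c2ccccc2Cl)[O:10]1.C[C:7]([OH:1])=[O:6]`. Three bonds have to form: C8-O10, C4-O10 and H10-O1. Two have to break: O10-H10 and O10-O6. O10 starts out on O6 and carries H10. It ends up bonded to both alkene carbons, and C8, C4 and O10 make up the three-membered ring of the product, with the methyl group on C8 and the chlorophenyl group on C4. H10 passes to O1. In the drawn structures, O6-C7 rises to a double bond, C7-O1 drops to a single bond, and C8-C4 drops to a single bond.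

The step drawn here, read from left to right, is an epoxidation of an alkene by a peracid (the Prilezhaev reaction).

The saddle point of this step and the minima on both sides were optimised at B3LYP-D3(BJ)/def2-SVP in the gas phase. The other two levels, B3LYP-D3(BJ)/6-31G(d) and PBE0-D3(BJ)/def2-SVP, are single points on those same geometries. What does going to each of them do to the barrier? How high is the barrier at each of the three? And what is the reaction energy at each?

One convention comes ahead of any energy: unless something else is named, barriers are counted from the separated molecules and given in electronic energy, in the gas phase, at B3LYP-D3(BJ)/def2-SVP.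

Take the levels one change at a time. Begin with the pair that differ in basis set alone: from B3LYP-D3(BJ)/def2-SVP to B3LYP-D3(BJ)/6-31G(d)//B3LYP-D3(BJ)/def2-SVP the barrier, counted from the separated molecules, falls by 1.3 kcal/mol; both barriers are in electronic energy in the gas phase. Then take the pair that differ in functional alone: from B3LYP-D3(BJ)/def2-SVP to PBE0-D3(BJ)/def2-SVP//B3LYP-D3(BJ)/def2-SVP the barrier, counted from the separated molecules, rises by 4.2 kcal/mol; both barriers are in electronic energy in the gas phase.

With the shifts in hand, turn to the barriers themselves. Keeping the structures of the saddle point and of the minima on both sides as B3LYP-D3(BJ)/def2-SVP gave them, the barrier in electronic energy above the separated molecules in the gas phase is 10.5 kcal/mol at B3LYP-D3(BJ)/def2-SVP, 9.2 kcal/mol at B3LYP-D3(BJ)/6-31G(d) and 14.7 kcal/mol at PBE0-D3(BJ)/def2-SVP.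

The remaining question concerns the two ends of the step, with the separated reactants on one side and the separated products on the other. The calculation gives a -49.1 kcal/mol reaction energy in electronic energy between the separate, relaxed molecules of the two sides at B3LYP-D3(BJ)/def2-SVP in the gas phase. Next comes a -47.2 kcal/mol reaction energy in electronic energy between the separate, relaxed molecules of the two sides at B3LYP-D3(BJ)/6-31G(d)//B3LYP-D3(BJ)/def2-SVP in the gas phase. The third level in the same order brings a -54.3 kcal/mol reaction energy in electronic energy between the separate, relaxed molecules of the two sides at PBE0-D3(BJ)/def2-SVP//B3LYP-D3(BJ)/def2-SVP in the gas phase.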